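`[Au+:4]<-1(<-[P:3](C(C)(C)C)(c2c(cccc2)-c2ccccc2)C(C)(C)C)<-[CH:8]#[C:5]1C[NH:2][C:7](=[O:1])c1ccccc1SCC(Nc1ccc(C)cc1)=[O:6]`

Next to the metal sit P3 and the alkyne carbons C8 and C5, held side-on by Au4. Here is the step: `[Au+:4]<-1(<-[P:3](C(C)(C)C)(c2c(cccc2)-c2ccccc2)C(C)(C)C)<-[CH:8]#[C:5]1C[NH:2][C:7](=[O:1])c1ccccc1SCC(Nc1ccc(C)cc1)=[O:6]>>[Au:4](<-[P:3](C(C)(C)C)(C(C)(C)C)c1ccccc1-c1ccccc1)/[CH:8]=[C:5]1/[O:1][C:7](c2c(cccc2)SCC(=[O:6])Nc2ccc(C)cc2)=[NH+:2]C1`. The ligands of Au4 at the start include a biphenylyl di-tert-butylphosphine. C5 is bonded to a methylene carbon that leads to the amide nitrogen, and C7 is the carbonyl carbon of that amide, with O1 on it. The step is the closure of a five-membered ring by an amide oxygen on a gold-bound alkyne. In the drawing C5-O1 forms, and Au4-C5 breaks. The new ring holds O1, C7, the nitrogen, the methylene carbon and C5. The neural network potential OrbMol v2 supplied geometries and energies. The complex carries one positive charge in all, with no counterion.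

The forecaster had the structures, the type of step, the method and a remark on the start, but no number. The forecaster took the phosphine as a strong donor, which left the cationic gold a good but not extreme activator of the alkyne, and judged that the lower ring of the biaryl shielded the metal while leaving the outer face of the alkyne open to attack. It rated O1 a strong nucleophile, fed by the nitrogen lone pair and the aryl ring, and saw the tether allow an exo closure at the internal carbon C5 with little strain as gold slipped toward the terminal carbon C8. It expected a modest barrier, paid partly for bending the alkyne and twisting the amide, with a little added if the side-chain amide or sulfur folded around the cation in the start. It also expected a clearly downhill step, with a carbon-oxygen sigma bond replacing a pi bond and the charge spreading over the oxazolinium unit, though the charged ring with its acidic nitrogen proton stayed short of full relaxation. It reasoned that this exothermicity pointed to an early saddle point, with gold already sliding onto C8.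

Now the geometries from the calculation. C5-O1 passes from 2.13 Å at the saddle point to 1.47 Å after the step. The guess for C5-O1 at the transition state, 2.10 Å, turned out 0.03 Å too short. Au4-C5 is 2.33 Å before the step, 2.66 Å at the saddle point and 2.93 Å after the step. The guess for Au4-C5 at the saddle point, 2.75 Å, ended up 0.09 Å too long. At the terminal carbon, Au4-C8 moves from 2.24 Å through 2.13 Å at the saddle point to 2.06 Å. The angle Au4-C8-C5 is 78° before the step, 101° at the transition state and 119° after the step. C8-C5 passes from 1.22 Å through 1.24 Å at the transition state to 1.31 Å. Before the step O1-C7 is 1.22 Å, at the saddle point 1.24 Å, after the step 1.30 Å. The angle P3-Au4-C8 is 174° in the transition state and 176° after the step. H2 is the proton on the amide nitrogen, and O6 is the carbonyl oxygen of the side-chain amide. Before the step H2···O6 is 1.8 Å, at the transition state 1.8 Å, after the step 1.7 Å. On to the energies. OrbMol v2 was fitted to ωB97M-V/def2-TZVPD, and a small network trained at that level on similar steps corrected its electronic energies. Keep this convention in mind for the next lines. Gas-phase electronic energy is meant, measured from the first minimum. The step has a barrier that comes to 4.7 kcal/mol. The barrier comes from a single starting conformer. For the barrier the guess was 8.0 kcal/mol, 3.3 kcal/mol too high. The end lies 9.7 kcal/mol below the start. The guess for end minus start, -14.0 kcal/mol, proved 4.3 kcal/mol too low. The remaining steps of the cycle were not computed.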